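`CCC[N:8]1CCCC1.N#C[CH2:6][Br:5]`

N8 is the nitrogen of a five-membered saturated ring, and besides its two ring carbons it bears a propyl chain. C6 is a methylene carbon that carries a cyano group and Br5. The step as drawn is `CCC[N:8]1CCCC1.N#C[CH2:6][Br:5]>>CCC[N+:8]1([CH2:6]C#N)CCCC1.[Br-:5]`. As drawn, from left to right, this step is a Menshutkin reaction (an amine with an alkyl halide). The new bond is N8-C6, and C6-Br5 breaks. C6 is the one atom shared by both bonds. In the drawn product N8 carries four carbons and a formal positive charge, and Br5 stands alone as bromide. The propyl chain, the ring carbons and the cyano group keep all their bonds as drawn.

From these structures the forecaster reasoned that the nitrogen lone pair would attack C6 from the back and displace bromide. The cyano group on C6 should lower the barrier by stabilising the partial negative charge on that carbon. A polar continuum should stabilise the separated charge developing in the transition state. The forecaster argued that the carbon-bromine bond was the weaker partner and bromide a good leaving group. C6-Br5 should therefore be the earlier change, stretching noticeably before N8-C6 had tightened much. The transition state should lie central on the path because the nucleophile would have to come close to induce departure. The forecaster pictured a single smooth passage with no intermediate, and it expected the path to run in one stage.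

Energies are given in electronic energy at B3LYP-D3(BJ)/ma-def2-SVP (with p functions on hydrogen) in a conductor-like polarizable continuum model of acetonitrile, unless something else is named, and a barrier is counted from the complex of the two partners; the geometries were optimised in that medium too. Bond orders are Wiberg bond orders in the IAO basis. The atoms to watch along the path are N8, C6 and Br5, and the distances to read are N8-C6 and C6-Br5. 23% into the stretch of the path in which the bonds change, the electronic energy at B3LYP-D3(BJ)/ma-def2-SVP (with p functions on hydrogen) in a conductor-like polarizable continuum model of acetonitrile stands at 6.2 kcal/mol above the complex of the two partners; N8-C6 is 2.43 Å long (bond order 0.17), C6-Br5 is 2.25 Å long (0.69).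

Where does the transition state lie? The transition state comes at 38% of the stretch of the path in which the bonds change. On its position: the blind forecast that the transition state would be central does not hold: judged by how far the bond changes have come at the transition state, 37% on average (under 40% early, over 60% late), the transition state is early; the per cent of the stretch says where it lies on the way, which is another measure. For the height of that saddle point the calculation arrives at a barrier in electronic energy above the complex of the two partners at ωB97M-V/def2-TZVP//B3LYP-D3(BJ)/ma-def2-SVP (with p functions on hydrogen) in a conductor-like polarizable continuum model of acetonitrile that comes to 15.0 kcal/mol. Beside it stands a barrier in electronic energy above the complex of the two partners at B3LYP-D3(BJ)/ma-def2-SVP (with p functions on hydrogen) in a conductor-like polarizable continuum model of acetonitrile that comes to 7.8 kcal/mol. The blind forecast of 17.0 kcal/mol for the barrier in electronic energy above the complex of the two partners at B3LYP-D3(BJ)/ma-def2-SVP (with p functions on hydrogen) in a conductor-like polarizable continuum model of acetonitrile was 9.2 kcal/mol too high.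

Do the two bonds change together or one after the other? C6-Br5 is half changed at 42% of the stretch of the path in which the bonds change; N8-C6 is half changed at 56% of that stretch. The blind forecast that C6-Br5 would change before N8-C6 along the path has the numbers leaning in its favour: they put C6-Br5 ahead, though not by enough on every measure for a firm call. Regarding the shape of the path, the forecast that the path would run in one stage holds: the path has a single stage.

The next point again concerns N8-C6 and C6-Br5. 77% into the stretch of the path in which the bonds change, the electronic energy at B3LYP-D3(BJ)/ma-def2-SVP (with p functions on hydrogen) in a conductor-like polarizable continuum model of acetonitrile stands at 4.8 kcal/mol below the complex of the two partners; N8-C6 is 1.86 Å long (bond order 0.70), C6-Br5 is 2.74 Å long (0.13). The point at 77% of that stretch is not the path's end: its energy stands 21.7 kcal/mol above the minimum at the product end of the path. The path as a whole carries a -26.5 kcal/mol reaction energy in electronic energy between the minima at the two ends of the path at B3LYP-D3(BJ)/ma-def2-SVP (with p functions on hydrogen) in a conductor-like polarizable continuum model of acetonitrile.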